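Question: for the fragmentation `C[C:5](N)([OH:8])[CH:2](N)[CH2:1][CH:9](C)C>>C[C:5](N)=[O:8].N[CH:2]=[CH2:1].C[CH2:9]C`, what did a forecast made from the structures alone say about the barrier, the changing bonds and the look of the transition state, and what does the calculation give?

The forecaster could see the drawn reactant `CC(C)CC(N)C(C)(N)O`, the three products `CC(N)=O`, `C=CN` and `CCC`, the list of bonds that change, and the method that was to be used. It could see no energy, no length and no bond order of the calculation.

The structures say this much. In the reactant, H8 is bonded to O8, O8 to C5, C5 to C2, C2 to C1 and C1 to C9. In the products C9-H8 forms, O8-H8 breaks, C5-C2 breaks and C9-C1 breaks. C5-O8 rises to a double bond, and C2-C1 rises to a double bond. The six reacting atoms form a ring at the transition state. C5 and C2 each carry an amino group, and C9 carries two methyl groups.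

The forecaster reasoned that three single bonds would have to give way in one cyclic motion, and that this should make the step costly. It reasoned that the amino group on C5 would stabilise the emerging carbon-oxygen double bond. It thought that the amino group on C2 would do something of the same kind for the new carbon-carbon double bond. The forecaster concluded that the barrier should stand above that of an ordinary retro-ene reaction but below that of a simple homolysis. It expected C5-C2 to be stretched but not severed at the transition state. It pictured H8 lying about equally between O8 and C9. The forecaster judged that bond making and bond breaking would be about evenly advanced, and it guessed a central transition state.

Now the geometry of the saddle point. The calculation gives C9-H8 at 1.48 Å and O8-H8 at 1.15 Å and C5-C2 at 2.04 Å and C9-C1 at 2.41 Å at the transition state. On the two carbon-carbon bonds: C9-C1 at the transition state, 2.41 Å, is longer than C5-C2, 2.04 Å.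

For the electronic side, charges are IAO charges and bond orders are Wiberg bond orders in the IAO basis, at B3LYP-D3(BJ)/def2-SVP on the data set's geometries. The calculation finds a C9-H8 bond order of 0.34 at the transition state and an O8-H8 bond order of 0.51. By both length and bond order, H8 lies nearer to O8 than to C9, whereas the forecaster had pictured it about equally between them. The breaking carbon-carbon bonds show a C5-C2 bond order of 0.45 and a C9-C1 bond order of 0.35, and the two bonds that become double show a C5-O8 bond order of 1.22 and a C2-C1 bond order of 1.38. On how far each bond to H8 has come: C9-H8 has made 36% of its change in bond order, and O8-H8 has made 40% of its change in bond order. On the carbon-carbon bonds: C5-C2 has made 52% of its change in bond order, and C9-C1 has made 65% of its change in bond order. Over all four, the four forming and breaking bonds have made 48% of their change in bond order on average, and the calculation gives a synchronicity of 0.86 at the transition state.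

The question of height needs a convention: the level is B3LYP-D3/TZVP in the gas phase and the energies are given in electronic energy, unless something else is named; a barrier is counted from the reactant as the data set optimised it on its own. The energies are the RGD1 data set's own, at B3LYP-D3/TZVP; the set assigned the saddle point to this reaction with a trained classifier and reports no path followed from it at a DFT level; bond orders and charges are ours, at B3LYP-D3(BJ)/def2-SVP on the data set's geometries. The calculation gives a barrier in electronic energy at B3LYP-D3/TZVP in the gas phase (above the reactant as the data set optimised it on its own) that comes to 86.4 kcal/mol. Between the two sides it gives an 8.1 kcal/mol reaction energy in electronic energy at B3LYP-D3/TZVP in the gas phase (between the molecules of the two sides, each as the data set optimised it on its own). For the back reaction it gives a 78.3 kcal/mol reverse barrier in electronic energy at B3LYP-D3/TZVP in the gas phase (above the separate products, each as the data set optimised it on its own).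

The verdicts, item by item. On the barrier: the blind forecast of 56.0 kcal/mol for the barrier in electronic energy at B3LYP-D3/TZVP in the gas phase (above the reactant as the data set optimised it on its own) came out 30.4 kcal/mol too low. On the bond to the moving hydrogen: the blind forecast of 1.40 Å for C9-H8 at the transition state came out 0.08 Å too short, which counts as a hit. On the bond between the two amino-bearing carbons: the forecast of 2.25 Å for C5-C2 came out 0.21 Å too long. On the look of the transition state: the blind forecast that the transition state would be central holds: the transition state is central.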